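Here is the drawing the forecaster looked at: `O=[C:3]([CH:5]=[N+:8]=[N-:7])[CH2:1]COc1ccccc1>>[N:7]#[N:8].O=[C:3]=[CH:5][CH2:1]COc1ccccc1`. As drawn, from left to right, this step is a Wolff rearrangement.

The forecaster thought at once that the nitrogen at C5 would leave while C1 shifted across from C3, all in one event. Before we follow that thought, read the drawing with me. C3 carries the carbonyl oxygen and is bonded to both C1 and C5. C5 carries one hydrogen and the chain of N8 and N7. C1 is a methylene carbon, joined to a second methylene that bears the phenoxy group. On the right, N7 and N8 have left as dinitrogen, C1 sits on C5, and C3 and C5 are the two carbons of a ketene. So C1-C5 forms, C1-C3 breaks, C5-N8 breaks, C3-C5 rises to a double bond, and N8-N7 rises to a triple bond.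

What did the forecaster make of the barrier? The forecaster judged C1 to be a plain primary alkyl migrant with no special gift for carrying positive charge. It expected that carbon to shift only at a moderate pace. The forecaster judged the aryl ether too remote to change the picture. It reasoned that compounds of this kind would need heat, light or a metal to rearrange. The forecaster inferred its figure for the barrier from that.

And the transition state? The forecaster pictured C5-N8 stretched a long way past its length in the reactant. It expected C1 to stay nearer to C3 than to C5. The forecaster guessed a length for each of the two bonds at C5. It reasoned that nitrogen loss would run ahead of carbon migration and that neither would be complete at that point. The transition state should therefore sit centrally on the path.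

Now go through the calculation with me, bond by bond. The saddle point carries a single imaginary frequency of 281i cm-1, and the path runs in one stage.

Take the leaving nitrogen. The path opens with C5-N8 measuring 1.31 Å at the reactant end of the path, and next comes C5-N8 measuring 2.20 Å at the transition state. The forecast of 1.95 Å for C5-N8 came out 0.25 Å too short.

What about the incoming carbon? The optimised structure has C1-C5 measuring 2.22 Å, and the path closes with C1-C5 measuring 1.51 Å at the product end of the path. The blind forecast of 2.05 Å for C1-C5 at the transition state came out 0.17 Å too short.

Then there is the bond that C1 leaves. Here the path opens with C1-C3 measuring 1.52 Å at the reactant end of the path, and next comes C1-C3 measuring 1.59 Å at the transition state. C1-C5 at the transition state, 2.22 Å, is longer than C1-C3, 1.59 Å.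

Lengths are one measure, and bond orders are another. Charges are IAO charges and bond orders are Wiberg bond orders in the IAO basis, at B3LYP-D3(BJ)/def2-SVP. The bonds that form and break show a C5-N8 bond order of 0.21 at the transition state, a C1-C5 bond order of 0.18 and a C1-C3 bond order of 0.80. The two remaining bonds on our list show a C3-C5 bond order of 1.38 and an N8-N7 bond order of 2.96.

How far has each bond come? C5-N8 stands at 84% of its change in bond order. C1-C5 stands at 18% of its change in bond order, and C1-C3 stands at 18% of its change in bond order. The calculation assigns the step a synchronicity of 0.45 at the transition state. The three forming and breaking bonds have made 40% of their change in bond order on average at the transition state. The blind forecast that the transition state would be central holds: the transition state is central.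

Which bonds are moving in that single imaginary mode? C5-N8 makes up 72% of the stretching of the three forming and breaking bonds in the imaginary mode, C1-C5 makes up 24% of the stretching of the three forming and breaking bonds in the imaginary mode and C1-C3 makes up 4% of the stretching of the three forming and breaking bonds in the imaginary mode. C5-N8 is further along than C1-C5 at the transition state, and along the path C5-N8 changes before C1-C3.

Where does the charge sit? N8 starts with 0.26 e on N8 at the reactant end of the path, and next comes 0.05 e on N8 at the transition state. C5 starts with -0.29 e on C5 at the reactant end of the path, and next comes -0.22 e on C5 at the transition state.

How high is the climb, then? Barriers are counted from the reactant at its lowest located minimum; unless something else is named they are given in free energy (low modes after Grimme, 1 M), in the gas phase, at B3LYP-D3(BJ)/def2-TZVP//B3LYP-D3(BJ)/def2-SVP. Look at the far end of the step before the climb itself. The two sides are separated by a reaction energy in free energy (low modes after Grimme, 1 M) between the separate, relaxed molecules of the two sides at B3LYP-D3(BJ)/def2-TZVP//B3LYP-D3(BJ)/def2-SVP in the gas phase that comes to -39.3 kcal/mol.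

Does a surrounding continuum change the picture? Going from the gas phase to a conductor-like polarizable continuum model of acetonitrile at B3LYP-D3(BJ)/def2-SVP, in electronic energy, moves the barrier, counted from the reactant at its lowest located minimum, by 0.1 kcal/mol, which counts as about the same. Going from the gas phase to the SMD (solvation model based on density) continuum model of acetonitrile at B3LYP-D3(BJ)/def2-SVP, in electronic energy, raises the barrier, counted from the reactant at its lowest located minimum, by 1.2 kcal/mol. Going from the gas phase to a conductor-like polarizable continuum model of toluene at B3LYP-D3(BJ)/def2-SVP, in electronic energy, moves the barrier, counted from the reactant at its lowest located minimum, by 0.1 kcal/mol, which counts as about the same. Going from the gas phase to the SMD (solvation model based on density) continuum model of toluene at B3LYP-D3(BJ)/def2-SVP, in electronic energy, raises the barrier, counted from the reactant at its lowest located minimum, by 1.7 kcal/mol.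

Now take the climb itself, method by method. On the geometries optimised at B3LYP-D3(BJ)/def2-SVP, the saddle point's and those of the minima on both sides, the barrier in free energy (low modes after Grimme, 1 M) above the reactant at its lowest located minimum in the gas phase comes to 40.2 kcal/mol at B3LYP-D3(BJ)/def2-SVP, 36.4 kcal/mol at B3LYP/6-31G(d), 44.8 kcal/mol at PBE0-D3(BJ)/def2-SVP, 39.9 kcal/mol at ωB97X-D/def2-SVP and 34.0 kcal/mol at B3LYP-D3(BJ)/def2-TZVP. The blind forecast of 30.0 kcal/mol for the barrier in free energy (low modes after Grimme, 1 M) above the reactant at its lowest located minimum at B3LYP-D3(BJ)/def2-TZVP//B3LYP-D3(BJ)/def2-SVP in the gas phase came out 4.0 kcal/mol too low.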